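The first thought on seeing these structures is of one group that changes oxygens: `CC[C:4](=[O:2])/[CH:7]=[C:1](/C)[O:6][C:3](=O)COC>>CC/[C:4]([O:2][C:3](=O)COC)=[CH:7]/[C:1](C)=[O:6]`.

The step drawn here, read from left to right, is a 1,5-shift of an acyl group between the two oxygens of an enol ester of a 1,3-dicarbonyl compound.

What exactly moves? In the reactant C3, the carbonyl carbon of the methoxyacetyl group, is bonded to O6, and O6 sits on C1, the carbon that bears the methyl group. O2 is the carbonyl oxygen on C4, the carbon that bears the ethyl group, and C7 links C4 to C1. In the product C3 is bonded to O2. So O2-C3 forms and O6-C3 breaks. Along the chain C4-C7 rises to a double bond, C7-C1 drops to a single bond, C1-O6 rises to a double bond and O2-C4 drops to a single bond. The ethyl group stays on C4 and the methyl group stays on C1. The two ends of the step differ in which of these two carbons carries the ester oxygen.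

What follows from that likeness of the two ends? The forecaster reasoned that reactant and product were the same kind of molecule. Such a swap should cost almost nothing. The transition state should then be central, sitting at the midpoint of the path. The forecaster expected the forming and breaking carbon-oxygen bonds to be equal in length there.

How long should those two bonds be? The forecaster pictured C3 bound partially to both oxygens at once, in a closed ring. Each partial bond was expected to be clearly stretched beyond a full bond and still short of a broken contact.

And how high should the barrier be? The forecaster argued that two partial bonds to a single carbon and a disrupted conjugated chain should carry a real cost. The ether oxygen of the moving group was thought to ease that cost a little. The forecaster judged the height of the barrier from these two points.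

Now the calculation, beginning with the lengths. The path begins with an O6-C3 distance of 1.39 Å at the reactant end of the path and ends with an O2-C3 distance of 1.38 Å at the product end of the path. At the saddle point the new bond shows an O2-C3 distance of 1.71 Å at the transition state. The forecast of 1.95 Å for O2-C3 came out 0.24 Å too long. The bond that breaks shows an O6-C3 distance of 1.72 Å. The forecast of 1.95 Å for O6-C3 came out 0.23 Å too long.

How far have the bonds come at that point? The charges are IAO charges and the bond orders are of Wiberg's kind, in the IAO basis, at B3LYP-D3(BJ)/def2-SVP. The computed structure carries an O2-C3 bond order of 0.50 at the transition state and an O6-C3 bond order of 0.49. On average the two forming and breaking bonds stand at 50% of their change in bond order. The blind forecast that the transition state would be central holds: the transition state is central. O2-C3 and O6-C3 are about equally far along at the transition state. The path has a single stage, and along the path O2-C3 and O6-C3 change together.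

What of the bonds along the chain? The two that link the carbons stand with a C4-C7 bond order of 1.37 at the transition state and a C7-C1 bond order of 1.34. The two carbon-oxygen bonds of the chain stand with a C1-O6 bond order of 1.41 and an O2-C4 bond order of 1.37.

Where does the charge sit on the atoms of the exchange? The oxygen that receives C3 has a charge of -0.44 e on O2 at the reactant end of the path and a charge of -0.39 e on O2 at the transition state. The oxygen that releases it has a charge of -0.33 e on O6 at the reactant end of the path and a charge of -0.37 e on O6 at the transition state. The moving carbon itself has a charge of 0.52 e on C3 at the reactant end of the path and a charge of 0.52 e on C3 at the transition state.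

What remains is the energy. The level is ωB97M-V/def2-TZVP//B3LYP-D3(BJ)/def2-SVP in the gas phase and the energies are given in electronic energy, unless something else is named; a barrier is counted from the minimum at the reactant end of the path. The two ends of the path are separated by a reaction energy of 1.4 kcal/mol in electronic energy between the minima at the two ends of the path at ωB97M-V/def2-TZVP//B3LYP-D3(BJ)/def2-SVP in the gas phase. The climb comes out as a barrier of 15.6 kcal/mol in electronic energy above the minimum at the reactant end of the path at ωB97M-V/def2-TZVP//B3LYP-D3(BJ)/def2-SVP in the gas phase. The blind forecast of 26.0 kcal/mol for the barrier in electronic energy above the minimum at the reactant end of the path at ωB97M-V/def2-TZVP//B3LYP-D3(BJ)/def2-SVP in the gas phase came out 10.4 kcal/mol too high.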